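In `C[C@@H:5]1[CH:8]=[C:4](C2OCCO2)[CH2:6][N:2]=[N:9]1>>C/[CH:5]=[CH:8]\[C:4](C1OCCO1)=[CH2:6].[N:2]#[N:9]`, C5 carries a methyl group and one hydrogen and is a stereocentre bonded to N9, while C6, bonded to N2, is a methylene carbon with two hydrogens. C8, next to C5, carries one hydrogen and is joined by a double bond to C4, which lies next to C6 and bears a cyclic acetal group. That acetal is a five-membered ring of three carbons and two oxygens, attached through the carbon that stands between the two oxygens. The main ring of the reactant has six members, four carbons and two adjacent nitrogens, and the nitrogens are joined by a double bond. In the reaction C5-N9 breaks and C6-N2 breaks, which opens the ring on both sides of the nitrogen pair and releases it as dinitrogen, in which N2-N9 rises to a triple bond. C5-C8 rises to a double bond, C4-C6 rises to a double bond, and C8-C4 drops to a single bond. The organic product is an open-chain diene in which C5 bears the methyl group and one hydrogen on a double bond of (Z) form, and C6 ends the chain as a methylene. We have computed 48 reactions of this reaction's class ourselves and counted them into a card (the numbers of one class's reactions, counted together); as drawn, each of them is a retro-Diels-Alder loss of dinitrogen from a 3,6-dihydropyridazine to a diene; they all start from a 3,6-dihydropyridazine with groups beside nitrogen and on the double bond; of each the card counts the path that forms the new stereogenic double bond in the (Z) form. A barrier counts from the minimum at the reactant end of the path; all energies are electronic, at ωB97M-V/def2-TZVP//B3LYP-D3(BJ)/def2-SVP in the gas phase. The card's barriers: median 14.0 kcal/mol; eight in ten from 11.0 kcal/mol to 16.7 kcal/mol. Estimating each member by the median of all the others gives a mean absolute error of 2.1 kcal/mol, and 40% of the members come out within two kcal/mol. The estimate for this reaction is 14.0 kcal/mol: the median of the members beside it. For this reaction the calculation gives a barrier of 17.1 kcal/mol. The range of eight in ten of the card's barriers has this one over its upper end. The estimate came out 3.1 kcal/mol too low, a miss larger than the card's mean error of 2.1 kcal/mol. For the two breaking bonds the card keeps two counts: one of the shorter and one of the longer in each reaction; at the saddle point, for the shorter breaking bond (C6-N2 here) the card's middle eight tenths run from 1.71 Å to 1.84 Å, the card's estimate is 1.80 Å, the calculated length 1.82 Å; for the longer breaking bond (C5-N9 here) the card's middle eight tenths run from 1.85 Å to 1.97 Å, the card's estimate is 1.88 Å, the calculated length 1.92 Å.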